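How much does it cost the thienyl ring to cross from boron to palladium? Start with the groups that sit next to the metal in the step `[Pd+:5]([c:6]1cccnc1N([C@@H]1CCCNC1)C(=O)c1cccc(N2CCCCC2=O)c1)(<-[OH:1][B-:2]([c:4]1sccc1)(O)O)<-[P:3](C)(C)C>>[Pd:5](<-[OH:1][B:2](O)O)(<-[P:3](C)(C)C)([c:6]1cccnc1N(C(=O)c1cccc(N2C(CCCC2)=O)c1)[C@H]1CNCCC1)[c:4]1cccs1`. Pd5 holds a pyridine ring through C6 and an oxygen, O1, that also belongs to the boron unit. The phosphine is trimethylphosphine, bound through P3. B2 carries O1, two hydroxy groups and the thienyl ring through C4, the ring carbon beside sulfur. On the pyridine ring, the carbon beside C6 bears an amide nitrogen, which holds a piperidine ring and a benzoyl group with a lactam ring on it. The drawing leaves it out, but C4 bridges B2 and Pd5 from the start. What happens here is a transmetalation from boron to palladium. C4 leaves B2 for Pd5. A neural network potential named OrbMol v2 gave both energies and geometries.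

The forecaster saw the charges on Pd5 and the boron unit as an ion pair held by the O1 bridge, with C4 already over an open site opposite the phosphine and its electron-rich ring lying roughly face-on to the metal. It judged that crowded, electron-rich B2 held C4 by a long, easily released bond, and it took the thiophene for a good migrating group whose ring could carry charge at the ipso position. It pictured a compact ring of Pd5, O1, B2 and C4 at the saddle, with C4 sliding from pi contact to a sigma bond while B2 relaxed towards planarity. With no ligand having to leave and charge merely being neutralised, it thought the barrier modest. The same neutralisation promised a strong gas-phase driving force, giving a neutral boric acid weakly held through O1, opposite the strongly donating aryl C6, and a firm bond from palladium to thienyl, while the mutually cis carbon groups cost little. It judged the saddle somewhat early, with the forming bond still stretched and the breaking bond only moderately drawn out.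

Now set the forecast beside the calculation, energy first. Energies are gas-phase electronic energy, measured from the starting minimum. The step climbs a 9.4 kcal/mol barrier. A single starting conformer stands behind the barrier. The guess for the barrier, 10.0 kcal/mol, proved 0.6 kcal/mol too high. The step ends 8.4 kcal/mol below its start, which leaves 17.8 kcal/mol for the reverse step. On the end minus the start the forecaster said -20.0 kcal/mol, which is 11.6 kcal/mol too low. The potential aims to copy ωB97M-V in def2-TZVPD.

Geometry comes next, starting with the bond forming at the metal. Pd5-C4 passes from 2.42 Å through 2.16 Å in the transition structure to 2.05 Å. On the forming bond at the transition state the forecaster gave 2.25 Å, which is 0.09 Å too long. Then comes the bond at boron that gives up C4. C4-B2 passes from 1.67 Å in the form it leaves to 2.00 Å in the transition structure. The guess for the breaking bond at the saddle point, 1.85 Å, was 0.15 Å too short. The oxygen that joins boron to the metal follows. B2-O1 goes from 1.51 Å in the form it leaves to 1.45 Å at the saddle point and to 1.38 Å in the form it reaches. Two further contacts at Pd5 finish the list of distances. At the saddle point Pd5-C6 comes to 1.99 Å; it is 1.98 Å in the form it leaves and 1.98 Å in the form it reaches. In the form it leaves Pd5-O1 is 2.13 Å, at the saddle point 2.15 Å. The arrangement around the metal remains. At the transition state the four atoms on Pd5 pair off, C4 across from P3 and O1 across from C6. The angle P3-Pd5-C4 moves from 158° at the transition state to 178° in the form it reaches. No further arrangement of the groups round palladium was computed.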